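Take the two molecules as drawn, and look at what hangs on the atoms that take part: `COC(=O)[N-:2][N+:1](C)=[CH2:5].C[Se][CH:7]=[CH2:8]>>COC(=O)[N:2]1[N:1](C)[CH2:5][C@@H:7]([Se]C)[CH2:8]1`. As drawn, from left to right, this step is a 1,3-dipolar cycloaddition of an azomethine imine to an alkene.

Which molecule is which? The one on the left is the azomethine imine, a chain of three atoms: C5, N1 and N2. What sits on that chain? C5 is a methylene end, carrying two hydrogens and joined to N1 by a double bond. N1, the middle atom, bears a methyl group and a formal positive charge. N2 bears the formal negative charge, and its one substituent is the methoxycarbonyl group, so a carbonyl carbon stands right next to that reacting nitrogen.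

The one on the right is the alkene, with its double bond between C7 and C8. C7 bears one hydrogen and a selenium atom, and that selenium carries a methyl group. C8 is a methylene end, with two hydrogens.

Now, which atoms meet? The labels tell you. Two bonds form: C5-C7 joins carbon to carbon, and N2-C8 joins nitrogen to carbon. C5-N1 drops to a single bond, and C7-C8 drops to a single bond.

And what do you get? Every atom of both molecules ends up in one product. What is new in it is a saturated ring of five atoms, two nitrogens and three carbons, and neither nitrogen carries a formal charge. N1 keeps its methyl group, N2 keeps its methoxycarbonyl group, and C7 is now a stereocentre bearing the selenium.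

Electronic energies in the gas phase, barriers from the separated molecules; both levels on geometries from B3LYP-D3(BJ)/def2-SVP. The transition state computed for this step is the exo one. Between B3LYP-D3(BJ)/def2-SVP and ωB97M-V/def2-TZVP this step's barrier moves by +5.2 kcal/mol: from 2.7 kcal/mol to 7.9 kcal/mol. Of its class 95 steps are computed alike: for them that move has a median of +5.7 kcal/mol, and eight of ten lie between +5.0 kcal/mol and +7.1 kcal/mol: this step lies inside that span. For a next step of this class computed alike: add the class's median to the barrier at B3LYP-D3(BJ)/def2-SVP and allow for 1.4 kcal/mol: so near the sum came to the barrier at ωB97M-V/def2-TZVP in eight of ten or more of these steps. Tried on this step: 8.4 kcal/mol expected, 7.9 kcal/mol found at ωB97M-V/def2-TZVP: off by 0.5 kcal/mol, inside the allowance.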